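In this case the forecaster could see the structures, the two bonds that change, the level and the medium; it could see none of the calculated numbers. The reaction as drawn is `[Cl:7][c:1]1c(cc(-c2ccccc2)cn1)Cn1nnc(/C=N/NC(c2ccc(cc2)F)=O)c1.c1ccc[n-:6]1>>c1(-c2cc([c:1](nc2)-[n:6]2cccc2)Cn2cc(nn2)/C=N/NC(=O)c2ccc(cc2)F)ccccc1.[Cl-:7]`. The step is an attack by an anionic nucleophile on a halogen-bearing aromatic carbon. The substrate carries Cl7 on C1, a carbon of the pyridine ring with the ring nitrogen on one side and, on the other, the carbon that bears the methylene link to the triazole. The pyrrolide offers N6, the nitrogen with the formal negative charge. C1-N6 forms and C1-Cl7 breaks, and chloride is the second product.

The forecaster reasoned that the ring nitrogen beside C1 could accept negative charge during attack. It assumed that no nitro-type group was at hand to stabilise a deep addition intermediate. The forecaster judged chloride a good leaving group. It expected a single concerted transition state with the ring only partly rehybridized. The forecaster thought pyrrolide a modest nucleophile because attack through nitrogen would give up part of its delocalised charge. A clearly exergonic step should favour a compact transition state that is not late. The forecaster pictured the new bond as long and the carbon-chlorine bond as stretched. It reasoned that the anion would be strongly bound before attack to the acylhydrazone hydrogen or to the triazole. That binding would have to be partly given up to reach C1, and the forecaster argued that this would raise the barrier. From these effects the forecaster inferred one value for the barrier and one for each changing distance at the saddle point.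

Both geometries and energies were obtained with OrbMol v2 (a neural network potential). Counting starts at the complex of both partners, with gas-phase free energy (low modes treated after Grimme, 298 K, 1 atm). The calculation assigns this step a barrier that comes to 15.5 kcal/mol. The blind forecast of 17.0 kcal/mol for the barrier lies 1.5 kcal/mol over the calculated value. The step as a whole comes to a -29.8 kcal/mol reaction energy from one end of the path to the other, where the products remain together as one complex. One conformer and arrangement of the partners was followed, and a lower one is not ruled out.

GFN2-xTB yielded charges and Wiberg bond orders. The two bonds in question show a C1-N6 bond order of 0.39 at the saddle and a C1-Cl7 bond order of 0.89. The pyrrolide has given up electron density at the transition state, and the substrate has taken up electron density at the transition state. For the bond that forms, the optimised structures have C1-N6 measuring 1.42 Å at the path's product end and a C1-N6 distance of 2.00 Å in the transition structure. The guess of 1.87 Å for C1-N6 is 0.13 Å shorter than the calculated value. For the bond to chlorine, the computed geometries have C1-Cl7 of length 1.75 Å at the path's reactant end and a C1-Cl7 distance of 1.80 Å in the transition state. The guess of 2.08 Å for C1-Cl7 is 0.28 Å longer than the calculated value. The potential stands in for ωB97M-V/def2-TZVPD. The energy of the saddle point was lowered by three tenths of a kcal/mol, a correction fitted to DFT on like steps.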